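I start with what is drawn. The 2-thienyl reaction is `O=[N+]([O-])c1ccc([C:6]#[N+:9][CH2-:7])cc1.c1csc([C:8]#[CH:3])c1>>O=[N+]([O-])c1ccc([C:6]2=[N:9][CH2:7][CH:3]=[C:8]2c2cccs2)cc1`. The methoxymethyl reaction is `O=[N+]([O-])c1ccc([C:6]#[N+:9][CH2-:7])cc1.COC[C:8]#[CH:3]>>COC[C:8]1=[CH:3][CH2:7][N:9]=[C:6]1c1ccc([N+](=O)[O-])cc1`. The nitrophenyl partner is the same in both. C6 carries the nitrophenyl ring and is bonded to N9. N9 is bonded to C7, the methylene end. The alkyne has a terminal carbon, C3, and a substituted carbon, C8. I read off the new bonds: C6-C8 forms and C7-C3 forms. The ring drawn in the product has five atoms: C6, N9, C7, C3 and C8. The group that varies stands on C8, an atom that gains a bond. One member has a 2-thienyl group there, the other a methoxymethyl group.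

What would one expect from that? The forecaster reasoned that charge would build on C8 as C7 attacks C3. It argued that a conjugating thienyl ring would spread this charge and would lower the empty orbital of the alkyne. It thought a methoxymethyl group would offer only a weak inductive pull. The forecaster expected the 2-thienyl member to have the lower barrier, and it guessed a definite gap between the two.

Energies are given in electronic energy at ωB97M-V/def2-TZVP//B3LYP-D3(BJ)/def2-SVP in the gas phase, unless something else is named, and a barrier is counted from the separated molecules. The blind forecast that the 2-thienyl member would have the lower barrier does not hold: the barrier in electronic energy above the separated molecules at ωB97M-V/def2-TZVP//B3LYP-D3(BJ)/def2-SVP in the gas phase for the methoxymethyl member, 4.9 kcal/mol, is lower than that for the 2-thienyl member, 9.4 kcal/mol. On the size of the gap, the blind forecast of 2.5 kcal/mol for the gap by which the 2-thienyl member would lie below the other, both barriers taken in electronic energy above the separated molecules at ωB97M-V/def2-TZVP//B3LYP-D3(BJ)/def2-SVP in the gas phase, came out 7.0 kcal/mol too large. From one member to the other, the barrier in electronic energy above the separated molecules at ωB97M-V/def2-TZVP//B3LYP-D3(BJ)/def2-SVP in the gas phase of the 2-thienyl member lies 4.5 kcal/mol above that of the methoxymethyl member.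

Next I look at each transition state. The varied group stands on C8. The bond to ask about is C6-C8. C6-C8 at the transition state of the methoxymethyl member, 2.51 Å, is shorter than that bond at the transition state of the 2-thienyl member, 2.79 Å. Then I take the bond at the terminal carbon, C7-C3. C7-C3 at the transition state of the 2-thienyl member, 2.28 Å, is shorter than that bond at the transition state of the methoxymethyl member, 2.45 Å. Now I set the two distances side by side within each member. C6-C8 at the transition state of the methoxymethyl member, 2.51 Å, is longer than C7-C3, 2.45 Å. C6-C8 at the transition state of the 2-thienyl member, 2.79 Å, is longer than C7-C3, 2.28 Å.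

How far has each bond come? By bond order is meant the Wiberg bond order in the IAO basis, at B3LYP-D3(BJ)/def2-SVP. The mean share of their change in bond order that the two forming bonds have made at the transition state of the methoxymethyl member, 19%, and that at the transition state of the 2-thienyl member, 18%, are about the same. At the transition state of the methoxymethyl member, C7-C3 and C6-C8 are about equally far along. At the transition state of the 2-thienyl member, C6-C8 is less advanced than C7-C3. How evenly do the two bonds change? The synchronicity at the transition state of the 2-thienyl member, 0.47, is smaller than that at the transition state of the methoxymethyl member, 0.91. Where on the path do these saddle points stand? The transition state is early in both members.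

And where does the step end? The reaction energy in electronic energy between the separate, relaxed molecules of the two sides at ωB97M-V/def2-TZVP//B3LYP-D3(BJ)/def2-SVP in the gas phase for the 2-thienyl member, -96.9 kcal/mol, is higher than that for the methoxymethyl member, -98.7 kcal/mol. One more pair of barriers remains: the barrier in electronic energy above the separated molecules at B3LYP-D3(BJ)/def2-SVP in the gas phase for the methoxymethyl member, 2.0 kcal/mol, and that for the 2-thienyl member, 1.5 kcal/mol, are about the same.

Does the barrier go along with the C7-C3 distance at the transition state?

In this pair the lower barrier in electronic energy above the separated molecules at ωB97M-V/def2-TZVP//B3LYP-D3(BJ)/def2-SVP in the gas phase goes with the longer C7-C3 distance at the transition state.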